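Read from `C[C:5](C)=[S+:8][O-:4].CC(C)[C:9]#[CH:6]>>CC(C)[C:9]1=[CH:6][O:4][S:8][C:5]1(C)C`, the bonds that have to be made are C5-C9 and O4-C6, and no pair of atoms bonded on the left is parted on the right. The step drawn here, read from left to right, is a 1,3-dipolar cycloaddition of a sulfine (a thiocarbonyl oxide) to an alkyne. The sulfine `C[C:5](C)=[S+:8][O-:4]` is a chain of three heavy atoms at its reacting end. C5 carries two methyl groups and is joined by a double bond to S8, which bears a positive formal charge; S8 is joined in turn to O4, which bears a negative formal charge. The alkyne `[CH:6]#[C:9]C(C)C` is a terminal one: C6 carries the hydrogen of the triple bond, and C9 carries an isopropyl group. The product `CC(C)[C:9]1=[CH:6][O:4][S:8][C:5]1(C)C` is a neutral molecule with a five-membered ring, and neither S8 nor O4 bears a formal charge there. Going round that ring, O4 is bonded to S8, S8 to C5, C5 to C9, C9 to C6, and C6 back to O4. C5-S8 drops to a single bond. C9-C6, a triple bond on the left, is a double bond in the ring. On the product side, C5 has four single bonds, to its two methyl groups, to S8 and to the isopropyl-bearing C9, while C6 bears its hydrogen and is attached to O4. Electronic energies in the gas phase are used throughout; a reaction energy is the difference between the separate, relaxed molecules of the two sides; the geometries come from B3LYP-D3(BJ)/def2-SVP and stay the same at both levels. This step's reaction energy is -56.1 kcal/mol at B3LYP-D3(BJ)/def2-SVP and -44.5 kcal/mol at ωB97M-V/def2-TZVP; the shift is +11.6 kcal/mol. Over 679 counted steps of this class, the median shift is +11.6 kcal/mol, with eight of ten between +9.0 kcal/mol and +13.7 kcal/mol; this step, one of those counted, lies inside that span. Given a further step of the class, the reaction energy at ωB97M-V/def2-TZVP is estimated as the one at B3LYP-D3(BJ)/def2-SVP plus 11.6 kcal/mol, give or take 2.6 kcal/mol, as far as that span reaches from the median; it is the shift's spread that the margin measures: how near either level comes to the true value is another matter. On this step -56.1 kcal/mol plus 11.6 kcal/mol gives -44.5 kcal/mol, which is the value computed at ωB97M-V/def2-TZVP to the tenth.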